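Question: how does the formyl group of `C/C(=N\N)C(C)C=O` travel from carbon to nitrogen to give `C/C=C(/C)N(N)C=O`, where on the path does the transition state lie, and how high is the barrier?

Start with what the drawn structures show. With labels the reactant is `C/[C:7](=[N:2]\N)[CH:1](C)[CH:3]=O`. C1 is a saturated carbon that bears a hydrogen, a methyl group and the formyl carbon C3. Its other neighbour is C7, which carries a methyl group and is doubly bonded to N2. N2 in turn carries an amino group. In the product, `C/[C:7]([N:2](N)[CH:3]=O)=[CH:1]/C`, the formyl group sits on N2. So C3-N2 forms and C1-C3 breaks. C1-C7 rises to a double bond, and C7-N2 drops to a single bond. The reacting atoms C1, C7, N2 and C3 make up a ring of four atoms at the transition state, and no second molecule takes part.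

What would one expect from these structures alone? The forecaster reasoned that the lone pair on N2 would reach for the carbonyl carbon C3 as the opening move. It thought that the amino group should make N2 a better nucleophile. The forecaster pictured C1-C3 weakening only once the new contact was developed, with its electron pair then passing into the link between C7 and C1. It concluded that C3-N2 would change before C1-C3, and that the path should run in two stages through its single saddle. The forecaster argued that a four-membered ring should cost energy, that the migrating carbon would be tied to two atoms at once, and that the good nucleophile should soften the barrier somewhat. With both bonds partly engaged, it expected a central transition state.

Now follow the path. Two conventions are needed: barriers are counted from the minimum at the reactant end of the path; unless something else is named they are given in electronic energy, in the gas phase, at B3LYP-D3(BJ)/def2-SVP, and bond orders are Wiberg bond orders in the IAO basis. The place to look near the top of the climb is C3, which stands between its old partner and its new one: 49% into the stretch of the path in which the bonds change, the electronic energy at B3LYP-D3(BJ)/def2-SVP in the gas phase stands at 41.4 kcal/mol above the minimum at the reactant end of the path; C3-N2 is 1.56 Å long (bond order 0.75), C1-C3 is 1.90 Å long (0.57). Where is the summit itself? The transition state lies at 51% of the stretch of the path in which the bonds change. On its position: the blind forecast that the transition state would be central holds: judged by how far the bond changes have come, the transition state is central.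

How high is that summit? The calculation finds a 41.6 kcal/mol barrier in electronic energy above the minimum at the reactant end of the path at B3LYP-D3(BJ)/def2-SVP in the gas phase. An energy on the same geometry comes out as a 43.2 kcal/mol barrier in electronic energy above the minimum at the reactant end of the path at ωB97M-V/def2-TZVP//B3LYP-D3(BJ)/def2-SVP in the gas phase. The blind forecast of 38.0 kcal/mol for the barrier in electronic energy above the minimum at the reactant end of the path at B3LYP-D3(BJ)/def2-SVP in the gas phase lies 3.6 kcal/mol under the calculated value.

Next, look at the product end, where the formyl group has settled on nitrogen: 99% into the stretch of the path in which the bonds change, the electronic energy at B3LYP-D3(BJ)/def2-SVP in the gas phase stands at 8.0 kcal/mol above the minimum at the reactant end of the path; C3-N2 is 1.40 Å long (bond order 1.10), C1-C3 is 2.68 Å long (0.04).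

Two questions on the course of the bond changes remain. As for the number of stages, the blind forecast that the path would run in two stages does not hold: along the path the bonds change in one stage. Now the sequence of the two bonds at C3. The forecast that C3-N2 would change before C1-C3 along the path has the numbers leaning in its favour: near the top of the climb they put C3-N2 ahead, though not by enough on every measure for a firm call.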